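Groups on and around the reacting atoms, read straight off `CC[C@]1(C)C[C@H:9]2[CH:3]=[CH:2][C@@H:4]1[N:7]=[N:6]2>>CC[C@]1(C)C[CH:9]=[CH:3][CH:2]=[CH:4]1.[N:6]#[N:7]`: C4 carries one hydrogen and is bonded to a quaternary ring carbon that bears a methyl and an ethyl group. C9 carries one hydrogen too, and its ring neighbour is a methylene, which links it to that same quaternary carbon. C2 and C3 each carry one hydrogen and share the ring double bond, with C2 bonded to C4 and C3 bonded to C9. N6 and N7 are doubly bonded to each other and span the ring: N6 sits on C9, N7 on C4. The reactant is a cyclic azo compound. In the reaction, C9-N6 and N7-C4 break and the two nitrogens leave as one molecule of dinitrogen, with N6-N7 rising to a triple bond. In the carbon ring, C9-C3 and C4-C2 rise to double bonds and C2-C3 drops to a single bond. What comes out beside the dinitrogen is a cyclohexadiene in which C9 and C4 each bear a hydrogen and no nitrogen. Of this reaction's class 37 reactions are computed by us and summarised on a card (the numbers of one class's reactions, counted together); each is, as drawn, a retro-Diels-Alder loss of dinitrogen from the bridged adduct of an azine and an alkene or allene; these reactions all start from the adduct of 3-methyl-1,2,4,5-tetrazine, pyridazine or a 1,2,4-triazine, and ethene, a monosubstituted alkene, an (E)-1,2-disubstituted alkene, a 1,1-disubstituted alkene or a cyclopropene; their size: 9 to 12 non-hydrogen atoms in all. The setting: electronic energy, ωB97M-V/def2-TZVP//B3LYP-D3(BJ)/def2-SVP, the gas phase; a barrier is measured from the minimum at the reactant end of the path. Eight of ten barriers of the card lie between 8.8 kcal/mol and 11.4 kcal/mol; the median is 10.0 kcal/mol. The card's test on itself: each member is left out in turn and given the median of the others; the mean absolute error is 0.8 kcal/mol, and 92% of the estimates lie within two kcal/mol. The other members' median gives this reaction 10.0 kcal/mol. This reaction's calculated barrier is 10.2 kcal/mol. Among the card's barriers this one lies inside the span that holds eight of ten. By 0.2 kcal/mol the estimate is too low: a miss smaller than the card's mean error, 0.8 kcal/mol. The two breaking bonds go by length on the card: the shorter of each reaction with the shorter ones, the longer with the longer; at the saddle point, in eight of ten of the card's reactions the shorter breaking bond (N7-C4 here) measures between 1.79 Å and 1.82 Å; the card's estimate is 1.81 Å, the calculated length 1.82 Å; in eight of ten of the card's reactions the longer breaking bond (C9-N6 here) measures between 1.81 Å and 1.84 Å; the card's estimate is 1.83 Å, the calculated length 1.83 Å.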